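I start with the bonds, and I set them against the drawing: `CC(=O)C(C)(C)[c:6]1[n:7][s:9][c:3](=O)[o:2]1>>CC(=O)C(C)(C)[C:6]#[N+:7][S-:9].O=[C:3]=[O:2]`. C6-O2 breaks. S9-C3 breaks. No bond forms as drawn. The step drawn here, read from left to right, is a loss of carbon dioxide from a 1,3,4-oxathiazol-2-one to a nitrile sulfide.

I read the left side slowly. The ring of the reactant has five atoms. It runs from C6 to N7, on to S9, on to C3, on to O2 and back to C6. C3 carries a carbonyl oxygen. C6 carries a carbon with two methyl groups and an acetyl group on it. That side chain keeps its drawn bonds on the right side.

Now I cut the ring at C6-O2 and S9-C3. It falls into two fragments. One fragment is C3 with its two oxygens, and C3-O2 rises to a double bond there. The other keeps C6, N7 and S9 as a chain. C6-N7 is drawn as a triple bond on the right, N7 carries a positive formal charge, and S9 carries a negative one.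

I have three questions. How high is the saddle point between these two ends? From which point do I count it? Does the number stay put when I change the level on the same geometries?

For the count, energies are given in electronic energy at ωB97M-V/def2-TZVP//B3LYP-D3(BJ)/def2-SVP in the gas phase, unless something else is named, and a barrier is counted from the reactant at its lowest located minimum. The calculation puts the climb at a barrier in electronic energy above the reactant at its lowest located minimum at ωB97M-V/def2-TZVP//B3LYP-D3(BJ)/def2-SVP in the gas phase that comes to 38.8 kcal/mol.

Now the starting point. The minimum at the reactant end of the path is a starting point of its own. Counted from there, the step has a barrier in electronic energy above the minimum at the reactant end of the path at ωB97M-V/def2-TZVP//B3LYP-D3(BJ)/def2-SVP in the gas phase that comes to 38.8 kcal/mol.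

Now the level. I keep the geometries and change the energy evaluation. With the saddle point and the minima on both sides kept as optimised at B3LYP-D3(BJ)/def2-SVP, the barrier in electronic energy above the reactant at its lowest located minimum in the gas phase comes to 32.1 kcal/mol at B3LYP-D3(BJ)/def2-SVP, 32.2 kcal/mol at B3LYP-D3(BJ)/6-31G(d), 38.9 kcal/mol at M06-2X/6-31G(d), 38.0 kcal/mol at PBE0-D3(BJ)/def2-SVP and 38.8 kcal/mol at ωB97M-V/def2-TZVP.

My reference is the level of the geometry, and I take the shifts one at a time. Set against B3LYP-D3(BJ)/def2-SVP, B3LYP-D3(BJ)/6-31G(d)//B3LYP-D3(BJ)/def2-SVP moves the barrier, counted from the reactant at its lowest located minimum, by 0.1 kcal/mol, which counts as about the same, both in electronic energy in the gas phase. I go on to the next one. Set against B3LYP-D3(BJ)/def2-SVP, M06-2X/6-31G(d)//B3LYP-D3(BJ)/def2-SVP raises the barrier, counted from the reactant at its lowest located minimum, by 6.8 kcal/mol, both in electronic energy in the gas phase. I take the remaining one. Set against B3LYP-D3(BJ)/def2-SVP, PBE0-D3(BJ)/def2-SVP//B3LYP-D3(BJ)/def2-SVP raises the barrier, counted from the reactant at its lowest located minimum, by 5.9 kcal/mol, both in electronic energy in the gas phase.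

Where does the step lead? It leads to the nitrile sulfide `CC(=O)C(C)(C)C#[N+][S-]` and carbon dioxide `O=C=O`. The step has a reaction energy in electronic energy between the minima at the two ends of the path at B3LYP-D3(BJ)/def2-SVP in the gas phase that comes to 9.2 kcal/mol. It also has a reaction energy in electronic energy between the minima at the two ends of the path at ωB97M-V/def2-TZVP//B3LYP-D3(BJ)/def2-SVP in the gas phase that comes to 17.1 kcal/mol.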